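Let us put the step on the board: `CC(C)c1c[cH:9][cH:7][cH:3][c:11]1[O:8][CH2:5][CH:4]=[CH2:1]>>CC(C)C1=C[CH:9]=[CH:7][C@@H:3]([CH2:1][CH:4]=[CH2:5])[C:11]1=[O:8]`. We look at the left side. O8 sits on the ring carbon C11 and carries an allyl group through C5, and the chain runs on through C4 to the methylene end C1. C11 has two ring neighbours: C3 bears a hydrogen, and the other bears the isopropyl group. On the right, C3 holds the allyl chain through C1 and keeps its hydrogen. So C3-C1 forms and O8-C5 breaks. C11-O8 rises to a double bond, C5-C4 rises to a double bond, and C4-C1 drops to a single bond. The step drawn here, read from left to right, is a Claisen-type [3,3]-sigmatropic rearrangement of an allyl vinyl or allyl aryl ether, sulfide or amine. Six atoms, C1, C4, C5, O8, C11 and C3, form the ring at our transition state, and its shape is a boat.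

What can we say from the structures alone? The forecaster reasoned that the ring would give up its benzene character on the way to the product. The forecaster judged that this loss should outweigh the new carbonyl, and the product was expected to lie above the ether. The same loss should raise the barrier, and the boat would add a penalty on top.

For our numbers, energies are given in electronic energy at ωB97M-V/def2-TZVP//B3LYP-D3(BJ)/def2-SVP in the gas phase and a barrier is counted from the reactant at its lowest located minimum, unless something else is named. The climb to the saddle point comes to a barrier of 43.3 kcal/mol at ωB97M-V/def2-TZVP//B3LYP-D3(BJ)/def2-SVP in the gas phase, in electronic energy, above the reactant at its lowest located minimum. The blind forecast of 37.0 kcal/mol for the barrier in electronic energy above the reactant at its lowest located minimum at ωB97M-V/def2-TZVP//B3LYP-D3(BJ)/def2-SVP in the gas phase lies 6.3 kcal/mol under the calculated value.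

Now we go through the kinds of energy at that saddle point. Next on the board stands a barrier of 41.4 kcal/mol at ωB97M-V/def2-TZVP//B3LYP-D3(BJ)/def2-SVP in the gas phase, in electronic energy with zero-point energy, above the reactant at its lowest located minimum. The enthalpy of activation is the difference in enthalpy between the saddle point and the reactant, with the vibrational energy of both counted in. Here we write a barrier of 41.2 kcal/mol at ωB97M-V/def2-TZVP//B3LYP-D3(BJ)/def2-SVP in the gas phase, in enthalpy, above the reactant at its lowest located minimum. Free energy comes next, and we write a barrier of 42.1 kcal/mol at ωB97M-V/def2-TZVP//B3LYP-D3(BJ)/def2-SVP in the gas phase, in free energy (harmonic, 1 atm), above the reactant at its lowest located minimum. Treating the low modes after Grimme, we have a barrier of 41.9 kcal/mol at ωB97M-V/def2-TZVP//B3LYP-D3(BJ)/def2-SVP in the gas phase, in free energy (low modes after Grimme, 1 atm), above the reactant at its lowest located minimum. Then we change the standard state and write a barrier of 42.1 kcal/mol at ωB97M-V/def2-TZVP//B3LYP-D3(BJ)/def2-SVP in the gas phase, in free energy (harmonic, 1 M), above the reactant at its lowest located minimum. The Grimme treatment at that standard state stands at a barrier of 41.9 kcal/mol at ωB97M-V/def2-TZVP//B3LYP-D3(BJ)/def2-SVP in the gas phase, in free energy (low modes after Grimme, 1 M), above the reactant at its lowest located minimum.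

Where do we begin the count? A second zero on the board gives a barrier of 42.9 kcal/mol at ωB97M-V/def2-TZVP//B3LYP-D3(BJ)/def2-SVP in the gas phase, in electronic energy, above the minimum at the reactant end of the path.

Now we look at where the step leads. The step ends with a reaction energy of 8.8 kcal/mol at ωB97M-V/def2-TZVP//B3LYP-D3(BJ)/def2-SVP in the gas phase, in electronic energy, between the minima at the two ends of the path. We also write a reaction energy of 10.2 kcal/mol at B3LYP-D3(BJ)/def2-SVP in the gas phase, in electronic energy, between the minima at the two ends of the path. We then have a reaction energy of 7.5 kcal/mol at ωB97M-V/def2-TZVP//B3LYP-D3(BJ)/def2-SVP in the gas phase, in electronic energy, between the reactant and the product, each at its lowest located minimum. The blind forecast of 5.0 kcal/mol for the reaction energy in electronic energy between the reactant and the product, each at its lowest located minimum at ωB97M-V/def2-TZVP//B3LYP-D3(BJ)/def2-SVP in the gas phase lies 2.5 kcal/mol under the calculated value.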